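`[H]/N=[C:4](\[CH:8]=O)[C:7](N)=[CH2:6]`

Four carbon atoms make up the ring in which the bonds change at the saddle point: C4, C7, C6 and C8. The starting material is `[H]/N=[C:4](\[CH:8]=O)[C:7](N)=[CH2:6]`. Reading the drawing, C4 is the imine carbon. It carries the aldehyde carbon C8 and is joined to C7, which bears the amino group and is double-bonded to the methylene end C6. The product is `N=[C:4]=[C:7](N)[CH2:6][CH:8]=O`. There the aldehyde group sits on C6, and C4 is doubly bonded to nitrogen on one side and to C7 on the other.

So the aldehyde group moves across the chain from one end carbon to the other. C4-C8 breaks and C8-C6 forms. C4-C7 rises to a double bond, and C7-C6 drops to a single bond. Nothing else in the skeleton is touched; the amino group stays on C7 and the aldehyde oxygen stays on C8.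

For someone planning chemistry around this compound, the questions are plain. How high is the barrier for passing a formyl group through such a ring of reacting atoms? How much energy separates the product from the starting material? And how far does each answer depend on the level at which it is quoted?

A convention is needed before any energy: what follows is electronic energy at B3LYP-D3(BJ)/def2-SVP in the gas phase wherever nothing else is named, with each barrier counted from the minimum at the reactant end of the path. The saddle point and the minima on both sides of it were optimised at that level, and every other level is a single point on those structures.

At the geometry's own level the calculation finds a barrier of 60.0 kcal/mol in electronic energy above the minimum at the reactant end of the path at B3LYP-D3(BJ)/def2-SVP in the gas phase. For the step from end to end it gives a reaction energy of 15.1 kcal/mol in electronic energy between the minima at the two ends of the path at B3LYP-D3(BJ)/def2-SVP in the gas phase.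

Next comes the same functional and basis set with the dispersion term left out. Here the result is a barrier of 59.7 kcal/mol in electronic energy above the minimum at the reactant end of the path at B3LYP/def2-SVP//B3LYP-D3(BJ)/def2-SVP in the gas phase. As for the shift, going from B3LYP-D3(BJ)/def2-SVP to B3LYP/def2-SVP//B3LYP-D3(BJ)/def2-SVP, in electronic energy in the gas phase, moves the barrier, counted from the minimum at the reactant end of the path, by 0.3 kcal/mol, which counts as about the same. The two ends of the path are separated by a reaction energy of 14.3 kcal/mol in electronic energy between the minima at the two ends of the path at B3LYP/def2-SVP//B3LYP-D3(BJ)/def2-SVP in the gas phase.

The remaining level differs in both functional and basis set. It yields a barrier of 57.8 kcal/mol in electronic energy above the minimum at the reactant end of the path at ωB97M-V/def2-TZVP//B3LYP-D3(BJ)/def2-SVP in the gas phase, and for the whole step a reaction energy of 12.5 kcal/mol in electronic energy between the minima at the two ends of the path at ωB97M-V/def2-TZVP//B3LYP-D3(BJ)/def2-SVP in the gas phase. Set against the geometry's own level, going from B3LYP-D3(BJ)/def2-SVP to ωB97M-V/def2-TZVP//B3LYP-D3(BJ)/def2-SVP, in electronic energy in the gas phase, lowers the barrier, counted from the minimum at the reactant end of the path, by 2.2 kcal/mol.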